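`CO[C:3]([CH:9]=[CH2:4])=[CH2:8].O=C1C=C(Cl)C(=O)[CH:2]=[CH:5]1>>CO[C:3]1=[CH:9][CH2:4][C@H:5]2C(=O)C=C(Cl)C(=O)[C@H:2]2[CH2:8]1`

`F[C:3]([CH:9]=[CH2:4])=[CH2:8].O=C1C=C(Cl)C(=O)[CH:2]=[CH:5]1>>O=C1C=C(Cl)C(=O)[C@H:2]2[CH2:8][C:3](F)=[CH:9][CH2:4][C@@H:5]12`

As drawn, from left to right, either reaction is a Diels-Alder reaction.

One group separates the two reactions: the methoxy member bears a methoxy group on C3, and the fluoro member bears a fluorine atom on that same carbon. In each member the diene is a butadiene whose four-carbon chain runs C8, C3, C9, C4, with double bonds at C3-C8 and C4-C9. The dienophile is the same in both members: a chlorinated benzoquinone, a six-membered ring with two carbonyl groups, whose unsubstituted ring double bond C5-C2 reacts. Its chlorine sits on the other ring double bond, which stays as it is. Two bonds form, C4-C5 and C8-C2, and no bond breaks. C3-C8, C4-C9 and C5-C2 each drop to a single bond, while C9-C3 rises to a double bond. The changed group stands on C3, an inner carbon of the diene that forms no new bond to the quinone, and C3 is directly bonded to C8, which does form one. Each product has a new six-membered ring of C4, C5, C2, C8, C3 and C9, fused along C5-C2 to the quinone ring, which keeps both carbonyl groups and the chlorine. C5 and C2 are stereocentres as drawn. The changed group ends up on the ring double bond C3-C9.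

At 1.0 kcal/mol or less a gap counts as too close to call; both members' barriers are counted from the separated molecules; all barriers here are electronic energies from one level, B3LYP-D3(BJ)/def2-SVP; each structure is the one optimised in the gas phase, and the solvent model is laid on it by a single point.

In the gas phase, the methoxy member has a barrier of 4.4 kcal/mol and the fluoro member one of 7.9 kcal/mol; between the two lies a gap of 3.5 kcal/mol, the methoxy member being the lower.

In a conductor-like polarizable continuum model of toluene the barrier is 4.0 kcal/mol for the methoxy member and 7.1 kcal/mol for the fluoro member; the gap is 3.1 kcal/mol, and the lower barrier is the methoxy member's.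

The barriers move by -0.4 kcal/mol for the methoxy member and by -0.8 kcal/mol for the fluoro member between the gas phase and the conductor-like model of toluene; taken as the fluoro member's barrier less the methoxy member's, the gap is +3.5 kcal/mol in the gas phase and +3.1 kcal/mol in the conductor-like model of toluene, a move of 0.4 kcal/mol.

With 3,493 pairs of 3,736 reactions of this class counted, the median size of a barrier's move is 0.4 kcal/mol, that of a gap's move 0.2 kcal/mol; 0.5 kcal/mol or less holds for eight of ten gaps; of the 2,041 pairs whose gap is called in the gas phase, the order is kept in the conductor-like model of toluene by 1,891, turned round by none and too close to call for 150; the count holds this pair too.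

With a further pair of the class in view, the estimate of the gap in the conductor-like model of toluene is the gap in the gas phase, to within 0.5 kcal/mol in eight cases of ten; against a gap's 0.2 kcal/mol, a barrier's own median move is 0.4 kcal/mol: twice as much or more; these numbers are on the change of medium alone, not on how true the continuum model is.

This pair's gap moves by 0.4 kcal/mol, within the 0.5 kcal/mol that eight of ten keep; the pair's order holds: the methoxy member has the lower barrier in the gas phase and in the conductor-like model of toluene.

How often such an estimate holds was counted on some computed cases of the class; for further cases it may hold less often.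

B3LYP-D3(BJ)/def2-SVP puts the gas-phase barriers too low: on the same geometries ωB97M-V/def2-TZVP gives 12.5 kcal/mol for the methoxy member and 14.6 kcal/mol for the fluoro member.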